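Which bonds have to be made and broken in `FC(F)(F)c1ccc([C:1]([CH:2]=[CH2:8])=[N+:3]=[N-:9])cc1>>FC(F)(F)c1ccc([C:1]2=[CH:2][CH2:8][N:9]=[N:3]2)cc1`?

The step drawn here, read from left to right, is a 1,5-electrocyclisation of a vinyldiazo compound to a 3H-pyrazole.

Which bonds change as drawn? One bond is new on the right: C8-N9 forms and closes the ring. No pair of atoms joined on the left comes apart on the right, and what is lost is the second link of a double bond: C8-C2 drops to a single bond, while C2-C1 rises to a double bond.

What is the molecule on the left? It is an open chain of five atoms, running C8, C2, C1, N3, N9. C8 and C2 form a vinyl group on C1. C1 is doubly bonded to N3, and N3 is doubly bonded to N9. N3 carries a formal positive charge and N9 a formal negative charge.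

What is the molecule on the right? It is a five-membered ring of C1, C2, C8, N9 and N3, with no formal charges. The carbon that carried the diazo unit is now singly bonded to its nitrogen, and the two ring nitrogens are joined by a double bond.

What sits at the reacting atoms? C8 is a methylene end on the left and a ring methylene on the right. C2 carries one hydrogen. C1 carries a phenyl ring with a trifluoromethyl group in the para position. N3 and N9 carry no substituent.

The comparison is of electronic energies in the gas phase; only the level of the energy changes: the geometries are those of B3LYP-D3(BJ)/def2-SVP; by reaction energy is meant the difference between the reactant and the product, each at its lowest located minimum. The reaction energy of this step is -11.4 kcal/mol at M06-2X/def2-TZVP, -14.9 kcal/mol at ωB97M-V/def2-TZVP; that is a shift of -3.5 kcal/mol. For this class (97 counted steps), shifts run from -4.5 kcal/mol to -3.5 kcal/mol in eight cases of ten, with a median of -3.8 kcal/mol; among those counted, this step lies at the upper end of that span. For a further step in this class, the class's rule gives its reaction energy at ωB97M-V/def2-TZVP as the one at M06-2X/def2-TZVP less 3.8 kcal/mol, with a margin of 0.7 kcal/mol, that span's farthest reach from its median; the margin tells how well the one level can stand in for the other in this class, not how accurate either is. For this step the rule yields -11.4 kcal/mol less 3.8 kcal/mol, that is -15.2 kcal/mol; the calculation at ωB97M-V/def2-TZVP has -14.9 kcal/mol, a gap of 0.3 kcal/mol, inside the margin.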